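Which bonds change in the step below, between which atoms, and what barrier does its saddle point carry?

The step as drawn is `C=[C:6]([C:4](=O)O)[C:2](=O)[N:7](C)C>>C[N:7](C)[C:4](=O)O.C=[C:6]=[C:2]=O`. The steps of one class all share one pattern of changing bonds between the same elements; in this step a carbon-nitrogen bond forms, a carbon-carbon bond breaks, a carbon-nitrogen bond breaks and a carbon-carbon single bond becomes a double bond; the members are steps that start from one molecule, taken from two public data sets and computed anew. In the steps of one class the same bonds change and the same ones share an atom; the members have at most 10 non-hydrogen atoms.

In the reactant `C=[C:6]([C:4](=O)O)[C:2](=O)[N:7](C)C`, C6 carries a methylene end through a double bond and two carbonyl carbons through single bonds. One of these, C4, belongs to a carboxylic acid group and bears a carbonyl oxygen and a hydroxyl group. The other, C2, belongs to the dimethylamide group and bears a carbonyl oxygen and N7, and N7 carries two methyl groups. C6 stands between C2 and C4, and N7 and C4 are three bonds apart along the chain N7, C2, C6, C4.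

The step links the two ends of that chain. N7-C4 forms, and N7-C2 breaks, so N7 exchanges its bond to C2 for a bond to C4. C4-C6 breaks as well, and the one molecule becomes two. C2-C6 rises to a double bond. At the saddle point the reacting atoms N7, C2, C6 and C4 form a ring of four atoms.

The new bond in dimethylcarbamic acid, `C[N:7](C)[C:4](=O)O`, joins N7 to the acid carbon C4. In propadienone, `C=[C:6]=[C:2]=O`, C6 now bears two double bonds, one to the methylene end and one to C2, and C2 bears two double bonds, one to C6 and one to its oxygen.

One level throughout, B3LYP-D3(BJ)/def2-SVP, gas phase, geometries and harmonic frequencies included; in this class one molecule passes through the saddle point; each barrier is taken from the minimum at the reactant end of the path. At absolute zero the vibrations still hold energy, the zero-point energy; its change up to the saddle point corrects the electronic barrier. This step has an electronic barrier of 70.5 kcal/mol; with zero-point energy it stands at 68.3 kcal/mol: a correction of -2.2 kcal/mol. Four in five of 387 counted steps of the class show a correction from -3.4 kcal/mol to -1.6 kcal/mol, median -2.6 kcal/mol; this step's correction lies inside that range. A margin of 1.0 kcal/mol around the electronic barrier less 2.6 kcal/mol took in at least four in five of these steps: keep it for a further step. Here: 67.9 kcal/mol with the median correction, 68.3 kcal/mol by the calculation: 0.4 kcal/mol apart, inside the margin.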